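`C[C:8](C)=[C:4](C)[C@@:1](C)(N)[OH:6]`

Two bonds to oxygen carry this rearrangement: C8-O6 forms and C1-O6 breaks. In the reactant `C[C:8](C)=[C:4](C)[C@@:1](C)(N)[OH:6]` the hydroxyl oxygen O6 stands on C1, the carbon that also bears the amino group and a methyl group. C1 is joined to C4, and C4 is doubly bonded to C8, which bears two methyl groups. In the product `C[C:8](C)([OH:6])/[C:4](C)=[C:1](/C)N` the same oxygen stands on C8.

The carbon chain has to answer to that move. C4-C8 drops to a single bond, and C1-C4 rises to a double bond. The reacting atoms C1, C4, C8 and O6 close a ring of four atoms at the transition state, with the hydroxyl group passing from one end of the three-carbon unit to the other.

Three things are open. Does the oxygen let go of C1 and take hold of C8 in one movement, or does one of these events run in front of the other? Where on the way does the top of the energy profile lie? And how high is it?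

Two conventions are needed to follow the path. For the bonds, by bond order is meant the Wiberg bond order in the IAO basis. For the energies, barriers are counted from the minimum at the reactant end of the path; unless something else is named they are given in electronic energy, in the gas phase, at B3LYP-D3(BJ)/def2-SVP.

The place to look now is the oxygen and its two carbon partners, a quarter of the way through. The computed path shows that at 25% of the stretch of the path in which the bonds change the electronic energy at B3LYP-D3(BJ)/def2-SVP in the gas phase is 39.9 kcal/mol above the minimum at the reactant end of the path, with C8-O6 at 2.54 Å (bond order 0.06), C1-O6 at 1.96 Å (0.56).

What is the sequence of the two events at oxygen? In the calculation, along the path C1-O6 changes before C8-O6. The midpoints of the two changes can be located as well: C1-O6 reaches half of its change at 34% of the stretch of the path in which the bonds change, while C8-O6 reaches half of its change at 72% of that stretch.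

Does this make separate stages? According to the computed bond orders, along the path the bonds change in one stage.

Where, then, is the top? On this path the transition state comes at 57% of the stretch of the path in which the bonds change.

Next comes the far side of the top, and again the thing to watch is how the oxygen stands between its old and its new carbon. There, at 75% of the stretch of the path in which the bonds change the electronic energy at B3LYP-D3(BJ)/def2-SVP in the gas phase is 49.4 kcal/mol above the minimum at the reactant end of the path, with C8-O6 at 2.03 Å (bond order 0.51), C1-O6 at 2.52 Å (0.10).

The remaining question is the height of the climb. The path itself has a barrier in electronic energy above the minimum at the reactant end of the path at B3LYP-D3(BJ)/def2-SVP in the gas phase that comes to 56.3 kcal/mol. A single-point energy on the same geometries yields a barrier in electronic energy above the minimum at the reactant end of the path at ωB97M-V/def2-TZVP//B3LYP-D3(BJ)/def2-SVP in the gas phase that comes to 56.3 kcal/mol.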